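The forecaster could see the structures and which bonds change, along with the level and the medium. It could see no number of the calculation.

What do the structures show? The step as drawn is `C[Si](C)(C)Oc1cccc[c:9]1-[c:5]1[n:3][o:6][c:7](=O)[o:2]1>>C[Si](C)(C)Oc1cccc[c:9]1[N:3]=[C:5]=[O:2].O=[C:7]=[O:6]`. The five-membered ring of the reactant runs through C5, N3, O6, C7 and O2, and C7 also carries a carbonyl oxygen outside the ring. C5 holds the benzene ring through C9, and a trimethylsilyl ether oxygen stands ortho to C9. Reading across the arrow, C9-N3 forms, while C9-C5, N3-O6 and C7-O2 break. C9 thus moves from C5 to N3, and the carbon dioxide is made of C7, O6 and the carbonyl oxygen.

The step drawn here, read from left to right, is a loss of carbon dioxide from a dioxazolone to an isocyanate (the Lossen type).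

What should a reader of these structures look for? The forecaster reasoned that N3-O6 was the weak link of the ring. It reasoned that the aryl group would slide onto N3 as that bond opened. The forecaster expected the silyl ether oxygen to ease this shift. The cost should then be that of one coupled rearrangement and stay clear of a full homolysis, and the forecaster guessed a figure for the barrier on that reasoning. At the transition state the carbon dioxide fragment should be only partly detached, with C7-O2 stretched from its ring value. The forecaster expected C9-N3 to stay short of a full bond. It reasoned that the three breaking bonds would already be engaged. The forecaster judged the transition state central.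

How far has the carbon dioxide fragment moved away? The ring opens the path with C7-O2 measuring 1.38 Å at the reactant end of the path, and next comes C7-O2 measuring 1.96 Å at the transition state. The forecast of 1.75 Å for C7-O2 was 0.21 Å too short.

How close has the aryl carbon come to the nitrogen? Beside C9-N3 measuring 1.39 Å at the product end of the path the calculation sets C9-N3 measuring 2.10 Å at the transition state. The forecast of 2.00 Å for C9-N3 was 0.10 Å too short, which counts as a hit.

What of the two remaining bonds? They start from N3-O6 measuring 1.41 Å at the reactant end of the path and C9-C5 measuring 1.46 Å. Then come N3-O6 measuring 1.97 Å at the transition state and C9-C5 measuring 1.52 Å.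

How far has each bond come in electronic terms? By bond order is meant the Wiberg bond order in the IAO basis, by charge the IAO charge, at B3LYP-D3(BJ)/def2-SVP. The bond order of C9-C5 at the transition state, 0.85, is larger than that of N3-O6, 0.33. N3-O6 stands at 67% of its change in bond order at the transition state, and C7-O2 stands at 70% of its change in bond order. C9-N3 stands at 20% of its change in bond order, and C9-C5 stands at 20% of its change in bond order. In the products C5-O2 and O6-C7 are drawn as double bonds. On the way there the calculation has C5-O2 with a bond order of 1.45 at the transition state and O6-C7 with a bond order of 1.62. The four forming and breaking bonds have made 44% of their change in bond order on average, with a synchronicity of 0.63 at the transition state. Along the path the bonds change in one stage. The blind forecast that the transition state would be central holds: this is a central transition state.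

Where does charge gather in the ring? Its two oxygens begin with -0.21 e on O6 at the reactant end of the path and -0.29 e on O2. Then come -0.34 e on O6 at the transition state and -0.43 e on O2.

What is the balance of the whole step? Energies are given in free energy (low modes after Grimme, 1 atm) at B3LYP-D3(BJ)/def2-TZVP//B3LYP-D3(BJ)/def2-SVP in the gas phase, unless something else is named, and a barrier is counted from the minimum at the reactant end of the path. Across the step the calculation arrives at a reaction energy in free energy (low modes after Grimme, 1 atm) between the minima at the two ends of the path at B3LYP-D3(BJ)/def2-TZVP//B3LYP-D3(BJ)/def2-SVP in the gas phase that comes to -55.2 kcal/mol.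

What does a continuum medium do to the barrier? Going from the gas phase to the SMD (solvation model based on density) continuum model of toluene at B3LYP-D3(BJ)/def2-SVP, in electronic energy, lowers the barrier, counted from the minimum at the reactant end of the path, by 1.2 kcal/mol. Going from the gas phase to the SMD (solvation model based on density) continuum model of acetonitrile at B3LYP-D3(BJ)/def2-SVP, in electronic energy, lowers the barrier, counted from the minimum at the reactant end of the path, by 1.6 kcal/mol.

How high is the barrier itself? On the geometries optimised at B3LYP-D3(BJ)/def2-SVP, the saddle point's and those of the minima on both sides, the barrier in free energy (low modes after Grimme, 1 atm) above the minimum at the reactant end of the path in the gas phase comes to 34.4 kcal/mol at B3LYP-D3(BJ)/def2-SVP, 34.7 kcal/mol at B3LYP/6-31G(d), 38.8 kcal/mol at ωB97M-V/def2-TZVP, 36.8 kcal/mol at ωB97X-D/6-311+G(d,p) and 30.8 kcal/mol at B3LYP-D3(BJ)/def2-TZVP. The blind forecast of 31.0 kcal/mol for the barrier in free energy (low modes after Grimme, 1 atm) above the minimum at the reactant end of the path at B3LYP-D3(BJ)/def2-TZVP//B3LYP-D3(BJ)/def2-SVP in the gas phase was 0.2 kcal/mol too high, which counts as a hit.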